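`Clc1ccc([C:2]#[N+:1][S-:9])cc1.OC[C:4]#[CH:7]`

A para-chlorophenyl ring stands on C2 and a hydroxymethyl group on C4, while C7 carries one hydrogen, in the reaction as drawn: `Clc1ccc([C:2]#[N+:1][S-:9])cc1.OC[C:4]#[CH:7]>>OC[c:4]1[s:9][n:1][c:2](-c2ccc(Cl)cc2)[cH:7]1`. As drawn, from left to right, this step is a 1,3-dipolar cycloaddition of a nitrile sulfide to an alkyne. The nitrile sulfide is a chain of three heavy atoms, C2, N1 and S9, with C2-N1 drawn as a triple bond, a formal positive charge on N1 and a formal negative charge on S9. C2 holds the aryl ring as its one further substituent, and the chlorine stands on the ring carbon opposite that attachment. S9 is the end of the chain and carries no other group. The second molecule, propargyl alcohol, is a terminal alkyne: C7 and C4 are joined by a triple bond, C7 is the end carbon with its hydrogen, and C4 bears the methylene group that carries the hydroxyl. The hydroxyl oxygen is separated from C4 by that methylene carbon, and the drawn reaction changes no bond at it. Two bonds form between the molecules: C2-C7 joins the aryl-bearing carbon to the hydrogen-bearing alkyne carbon, and S9-C4 joins the sulfur to the alkyne carbon with the hydroxymethyl group. The sulfur-nitrogen bond stands on both sides of the arrow, and the product is drawn with neither formal charge. C2-N1 and C7-C4, both triple in the reactants, are double bonds in a Kekulé drawing of the product. New in the product is a five-membered ring of S9, N1, C2, C7 and C4, in which the sulfur is bonded to both N1 and C4, with the aryl ring on C2, the hydrogen on C7 and the hydroxymethyl group on C4. In this class two molecules meet at the saddle point; level, geometries and harmonic frequencies: B3LYP-D3(BJ)/def2-SVP; ideal gases, 298.15 K, 1 atm each; barriers count from the separated molecules. Added here are the changes in zero-point energy and thermal enthalpy and the entropy term, which is minus the temperature times the change in entropy. The barrier goes from 5.2 kcal/mol in electronic energy to 17.5 kcal/mol in free energy: by +12.3 kcal/mol. Two molecules become one unit at the saddle point, so free motion turns into vibration: the entropy term alone comes to +11.9 kcal/mol. Four in five of 337 counted reactions of the class show a correction from +10.6 kcal/mol to +13.8 kcal/mol, median +12.0 kcal/mol; here it lies inside that range. A margin of 1.8 kcal/mol around the electronic barrier plus 12.0 kcal/mol took in at least four in five of these reactions: keep it for a further reaction. For this reaction the sum is 17.2 kcal/mol, the computed barrier 17.5 kcal/mol: a gap of 0.3 kcal/mol, inside the margin.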